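`[CH:2]#[N+:6][O-:8].O=C(OCc1ccccc1)[CH:5]=[CH2:7]`

The ring in which the bonds change has five atoms at the saddle point, C2, N6, O8, C5 and C7, and they come from the two molecules on the left of this reaction: `[CH:2]#[N+:6][O-:8].O=C(OCc1ccccc1)[CH:5]=[CH2:7]>>O=C(OCc1ccccc1)[C@@H:5]1[O:8][N:6]=[CH:2][CH2:7]1`. The step drawn here, read from left to right, is a 1,3-dipolar cycloaddition of a nitrile oxide to an alkene. On the left, C2 carries one hydrogen and is joined to N6 by a triple bond, and N6 bears O8; N6 has the positive formal charge and O8 the negative one. In the other molecule, C5 carries the benzyl ester group and is double-bonded to the methylene end C7. Two bonds form: C2-C7 joins the two carbon ends, and O8-C5 links the oxygen to the carbon that bears the ester group. C7-C5 drops to a single bond. C2-N6 is drawn as a double bond on the right.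

The saddle point and the minima on both sides were optimised at B3LYP-D3(BJ)/def2-SVP, and every other level here is a single point on those structures. How high is the barrier at the level of the optimisation? What do the two single-point levels give for the same saddle point? And what is the reaction energy of the whole step at each of them?

Unless the sentence names something else, read every energy as electronic energy at B3LYP-D3(BJ)/def2-SVP in the gas phase and every barrier as measured from the separated molecules. The calculation assigns the step a barrier that comes to 6.5 kcal/mol in electronic energy above the separated molecules at B3LYP-D3(BJ)/def2-SVP in the gas phase. A single point with a second basis set yields a barrier that comes to 5.3 kcal/mol in electronic energy above the separated molecules at B3LYP-D3(BJ)/6-31G(d)//B3LYP-D3(BJ)/def2-SVP in the gas phase. The remaining single point on those structures returns a barrier that comes to 12.1 kcal/mol in electronic energy above the separated molecules at ωB97X-D/6-311+G(d,p)//B3LYP-D3(BJ)/def2-SVP in the gas phase.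

Now the energy of the whole step, from the two molecules on the left to the product on the right. The optimised structures have a -40.7 kcal/mol reaction energy in electronic energy between the separate, relaxed molecules of the two sides at B3LYP-D3(BJ)/def2-SVP in the gas phase. The single point with the second basis set brings a -45.2 kcal/mol reaction energy in electronic energy between the separate, relaxed molecules of the two sides at B3LYP-D3(BJ)/6-31G(d)//B3LYP-D3(BJ)/def2-SVP in the gas phase. The remaining single point brings a -43.8 kcal/mol reaction energy in electronic energy between the separate, relaxed molecules of the two sides at ωB97X-D/6-311+G(d,p)//B3LYP-D3(BJ)/def2-SVP in the gas phase.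

That leaves the barrier set against the level at which the structures were optimised, taking the single points in the same order. Going from B3LYP-D3(BJ)/def2-SVP to B3LYP-D3(BJ)/6-31G(d)//B3LYP-D3(BJ)/def2-SVP, in electronic energy in the gas phase, lowers the barrier, counted from the separated molecules, by 1.2 kcal/mol. Going from B3LYP-D3(BJ)/def2-SVP to ωB97X-D/6-311+G(d,p)//B3LYP-D3(BJ)/def2-SVP, in electronic energy in the gas phase, raises the barrier, counted from the separated molecules, by 5.6 kcal/mol.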